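`C/[C:9](N)=[N:3]\[C:7](N)=[C:8]=N`

C9-C8 is the bond to be made, and C7-C8, C7-N3 and C9-N3 are the bonds whose order changes, in `C/[C:9](N)=[N:3]\[C:7](N)=[C:8]=N>>[H]/N=[C:8]1/[C:7](N)=[N:3][C:9]1(C)N`. This step is classed by the bonds that change in it: a carbon-carbon bond forms, a carbon-nitrogen single bond becomes a double bond, a carbon-carbon double bond becomes a single bond and a carbon-nitrogen double bond becomes a single bond; the other members are steps that start from one molecule, taken from a public data set and computed anew, that share this pattern. The class takes in which changing bonds share an atom and leaves out all else in a structure; in size the members go up to 10 non-hydrogen atoms.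

What is the starting molecule? It is an open chain running through C9, N3, C7 and C8 to a terminal nitrogen that bears one hydrogen.

What sits at each reacting atom? C9 carries a methyl group and an amino group and has a double bond to N3. N3 has a single bond to C7. C7 carries an amino group of its own and has a double bond to C8. C8 has two double bonds, one to C7 and one to the terminal nitrogen.

What is new in the product? C9-C8 forms and closes a four-membered ring of C9, N3, C7 and C8. C7-C8 drops to a single bond, C9-N3 drops to a single bond, and C7-N3 rises to a double bond. C9 now bears four single bonds: to its methyl group, its amino group, N3 and C8. C8 now has one double bond, to the imine nitrogen outside the ring.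

The geometries come from B3LYP-D3(BJ)/def2-SVP; the barriers, electronic energies in the gas phase, count from the minimum at the reactant end of the path.

This step's barrier reads 16.1 kcal/mol at B3LYP-D3(BJ)/def2-SVP and 16.5 kcal/mol at ωB97M-V/def2-TZVP, a move by +0.4 kcal/mol. The class's own record, 289 steps computed alike: a median move of -0.8 kcal/mol, eight of ten from -3.4 kcal/mol to +0.7 kcal/mol: this step lies inside that span.

Here the allowance outweighs the class's median move, -0.8 kcal/mol; the barrier at ωB97M-V/def2-TZVP of a next step computed alike is estimated by its barrier at B3LYP-D3(BJ)/def2-SVP with the class's median added, give or take 2.6 kcal/mol: eight of ten or more of the counted steps lay inside. Two distances for this step: 0.4 kcal/mol between its barriers at B3LYP-D3(BJ)/def2-SVP and at ωB97M-V/def2-TZVP as they stand, 1.2 kcal/mol once the median is added (15.3 kcal/mol): the latter is within the allowance; on this step the median added makes the miss larger, not smaller. The 289 steps counted include this step.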